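`O=[C:7]=[CH:8]Br.CC(C)(C)C[CH:1]=[O:9]`

Two bonds form, C8-C1 and C7-O9, while C8-C7 drops to a single bond and C1-O9 drops to a single bond. The atoms C7 and C8 come from the ketene, and C1 and O9 come from the aldehyde `CC(C)(C)C[CH:1]=[O:9]`. The product `CC(C)(C)C[C@H:1]1[O:9][C:7](=O)[C@@H:8]1Br` carries a four-membered ring.

What exactly differs between the two reactions? One group. In the bromo member the ketene is `O=[C:7]=[CH:8]Br`, with bromine on C8; in the fluoro member it is `O=[C:7]=[CH:8]F`, with fluorine on C8. The group stands directly on a reacting atom, at one end of the new bond C8-C1, and C7 is the next atom along.

A careful reader has several things to establish before saying anything about this swap. How high is each barrier? What charge sits on C8 and C7 at each transition state? How far have the new bonds come there? And where does each reaction end?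

The barrier comes at the start of that list, and the terms of the count need stating: unless something else is named, an energy here is an electronic energy at ωB97M-V/def2-TZVP on geometries from B3LYP-D3(BJ)/def2-SVP in the gas phase, and a barrier is counted from the separated molecules. On that count, from the fluoro member to the bromo member the barrier in electronic energy above the separated molecules at ωB97M-V/def2-TZVP//B3LYP-D3(BJ)/def2-SVP in the gas phase goes up by 6.7 kcal/mol, from 10.5 kcal/mol to 17.2 kcal/mol.

A barrier is one number for a whole event, and a sceptic wants to look inside it. That calls for charges and bond orders, and here charges are IAO charges and bond orders are Wiberg bond orders in the IAO basis, at B3LYP-D3(BJ)/def2-SVP.

The halogen stands on C8. What charge does that atom carry at the saddle point? In the calculation, the charge on C8 at the transition state of the bromo member, -0.40 e, is more negative than that at the transition state of the fluoro member, -0.05 e.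

Its neighbour C7 is the atom that has to bond to O9. What of its charge? The answer is that the charge on C7 at the transition state of the fluoro member, 0.41 e, is more negative than that at the transition state of the bromo member, 0.44 e.

Next, how far have the two new bonds travelled at this point? The optimised structures give this: the mean share of their change in bond order that the two forming bonds have made at the transition state of the bromo member, 39%, is larger than that at the transition state of the fluoro member, 31%.

Does that place the saddle point near the reactants or near the product? Here the transition state is early in both members.

What remains at the other reacting atoms, and how evenly do the bonds change? For these, the two members are about the same in the charge on C1, the charge on O9 and the synchronicity, all at the transition state.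

Where does each reaction end? At the far side of the step, the reaction energy in electronic energy between the separate, relaxed molecules of the two sides at ωB97M-V/def2-TZVP//B3LYP-D3(BJ)/def2-SVP in the gas phase for the bromo member, -37.9 kcal/mol, is higher than that for the fluoro member, -46.1 kcal/mol.

One doubt remains: do the two barriers keep their order when the energies come from the method that produced the geometries? With that method, the barrier in electronic energy above the separated molecules at B3LYP-D3(BJ)/def2-SVP in the gas phase for the fluoro member, 6.3 kcal/mol, is lower than that for the bromo member, 12.4 kcal/mol.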